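`c1cc(ccc1/C=[CH:1]/[C:2]([NH:3][c:8]1c(oc2c([cH:4]1)cc(OC)c(c2)O)=[O:5])=[O:6])F`

The part that moves is C2-N3, the bond between the amide carbonyl carbon and its nitrogen, in this molecule: `c1cc(ccc1/C=[CH:1]/[C:2]([NH:3][c:8]1c(oc2c([cH:4]1)cc(OC)c(c2)O)=[O:5])=[O:6])F`. The motion is a rotation around the carbon-nitrogen bond in an N-aryl amide. C2 carries O6 and the vinyl carbon C1, whose alkene leads to a fluorine-bearing benzene ring. N3 carries H3 and C8, a carbon of the lactone ring, and that ring is fused to a benzene ring with a methoxy group and a hydroxyl group. Beside C8 sit the ring carbon C4, with its hydrogen, and the lactone carbonyl carbon, which holds O5. A neural network potential named OrbMol v2 gave the structures and energies. We write the forecast on the board first and then set the calculation beside it.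

The forecaster had the structures, the kind of step and a remark on the starting form, and no number. It reasoned that in the starting form C8 shared a side with O6, the usual arrangement of a secondary amide, while H3 pointed toward O5 and the hydrogen on C4 leaned toward O6, keeping ring and amide coplanar and making this a deep minimum. In the final form, it judged, H3 would face O6 and the coumarin would face C1, the contact between C4 and O6 would be lost, and crowding from the alkene would twist the ring, weakening both the contact to O5 and the conjugation. It traced the barrier to breaking the overlap between the nitrogen lone pair and the carbonyl, and it thought that overlap already weakened, as the electron-poor lactone ring competed for the pair and the alkene fed the carbonyl. That placed the barrier below that of a simple alkyl amide, although it reasoned that the contacts in the starting form added some height back. At the top of the barrier it pictured C2-N3 losing its partial double-bond character and stretching toward a single-bond length.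

Now we turn to the calculation and take its numbers as they stand. OrbMol v2 was built to copy ωB97M-V in def2-TZVPD. We begin with the way the amide turns. In the starting form C8 stands on the side of O6, and in the final form H3 does. The torsion angle O6-C2-N3-C8 moves from about 0° through -66° at the top of the barrier to about -165°, and in the starting form the torsion angle O6-C2-N3-H3 is about 180°, at the top of the barrier 59°, in the final form about -10°. At the top of the barrier C8 and H3 straddle the carbonyl plane and lean toward O6. We look along the axis itself. C2-N3 moves from 1.37 Å through 1.47 Å at the top of the barrier to 1.38 Å. The guess for the axis at the saddle point, 1.44 Å, proved 0.03 Å too short. We read the neighbours of the axis too. The total of the bond angles around N3 reads about 335° at the top of the barrier, against 360° in the starting form and 355° in the final form. C2-O6 is 1.22 Å in the starting form, 1.20 Å at the top of the barrier and 1.21 Å in the final form, and C2-C1 comes to 1.47 Å at the top of the barrier, against 1.48 Å in the starting form and 1.48 Å in the final form. We follow the far side of the nitrogen. The group joined through C8-N3 turns as well: in the starting form the twist about C8-N3 (zero when flat) is about 0°, at the top of the barrier about 45°, in the final form about 55°. The distance H3···O5 is 3.7 Å at the top of the barrier, against 2.2 Å in the starting form and 3.3 Å in the final form. Energies go on the board last. The measure is gas-phase electronic energy, from the starting minimum. We read off a barrier of 19.7 kcal/mol. One starting conformer lies behind the barrier. The step ends 9.0 kcal/mol above its start, and we count a return barrier of 10.7 kcal/mol. The guess for the barrier, 16.0 kcal/mol, lay 3.7 kcal/mol too low. On end minus start the forecaster said 5.0 kcal/mol, which is 4.0 kcal/mol too low. We add a last note to the board. Only one of the two paths over the top was calculated.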